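Look at the step as drawn, and ask what sits on and next to the reacting atoms: `C(CC1=C(C(=O)C=C(C1=O)NC=O)OC)[C@@H]1[CH:9]=[C:4](c2c(cc(c(Cl)c2C1)O)O)[O:8][CH2:6][CH:1]=[CH2:7]>>C(=O)NC1=CC(=O)C(=C(CC[C@H]2Cc3c(c(cc(c3Cl)O)O)[C:4](=[O:8])[C@@H:9]2[CH2:7][CH:1]=[CH2:6])C1=O)OC`. C4 carries O8 and is double-bonded to C9. C4 also carries a benzene ring with a chlorine and two hydroxy groups, and one of those hydroxy groups stands on the ring carbon next to the one bearing C4. C9 is a ring carbon, and its neighbour is the stereocentre with the long side chain. O8 bears the allyl group: C6 is bonded to C1, and C1 is double-bonded to C7.

Which bonds have to change? C7-C9 forms and C6-O8 breaks. C4-C9 turns into a single bond and O8-C4 turns into a double bond. C1-C6 turns into a double bond and C7-C1 becomes a single bond.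

In kind, the step is the Claisen rearrangement of an allyl enol ether.

What would you expect from these structures? The forecaster reasoned that the aryl ring on C4 should stabilise the enolate-like character that develops. It also expected the neighbouring hydroxy group to bind O8 more tightly as O8 gains carbonyl character. That contact should polarise the breaking carbon-oxygen bond. On the other side, the forecaster thought that the side chain next to C9 should make the approach of C7 harder. The forecaster concluded that the barrier should lie somewhat below that of the unsubstituted parent. For the geometry, the forecaster expected C6-O8 to be stretched slightly more than in the parent. It reasoned that the forming C7-C9 bond should stay long at an early saddle point.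

Now to the calculation. For reference, the optimised structures have a C6-O8 distance of 1.42 Å at the reactant end of the path and C7-C9 at 1.54 Å at the product end. The saddle point shows a C7-C9 separation of 2.26 Å and C6-O8 at 1.88 Å in the transition structure. The forecast of 2.38 Å for C7-C9 proved 0.12 Å too long. On the carbon-oxygen bond, the forecast of 2.02 Å for C6-O8 was 0.14 Å too long.

One further measure comes in now: the bond orders are Wiberg values, from GFN2-xTB. The saddle point carries a bond order of 0.30 for C7-C9 at the saddle point and a bond order of 0.48 for C6-O8. In the enol ether part it has a bond order of 1.44 for C4-C9 and a bond order of 1.28 for O8-C4. In the allyl part it has a bond order of 1.34 for C1-C6 and a bond order of 1.58 for C7-C1.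

What is the barrier, then? Both energies and geometries were produced by the neural network potential OrbMol v2. Counting starts at the path's first minimum, in gas-phase electronic energy, if nothing else is said. The step has a 25.1 kcal/mol barrier. The blind guess of 27.0 kcal/mol for the barrier ended up 1.9 kcal/mol too high. The barrier comes from a single initial conformer.

And the overall balance? The calculation yields a -25.5 kcal/mol reaction energy, from the first minimum to the last. The potential approximates ωB97M-V/def2-TZVPD. A correction fitted to DFT on steps of this kind lowered the energy of the saddle point by three tenths of a kcal/mol.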